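The hydrogen member is `[CH2:9]=[N+:8]=[N-:5].c1coc([C:2]#[CH:4])n1>>c1coc([C:2]2=[CH:4][CH2:9][N:8]=[N:5]2)n1` and the methoxycarbonyl member is `COC(=O)[CH:9]=[N+:8]=[N-:5].c1coc([C:2]#[CH:4])n1>>COC(=O)[C@H:9]1[N:8]=[N:5][C:2](c2ncco2)=[CH:4]1`.

Read from left to right, both reactions drawn here are of one class: each is a 1,3-dipolar cycloaddition of a diazo compound to an alkyne.

The one difference between the two drawings lies on C9: in the hydrogen member that carbon bears a second hydrogen, and in the methoxycarbonyl member it bears a methoxycarbonyl group, an ester joined through its carbonyl carbon. C9 is itself a reacting atom, one that gains a bond, and the changed group sits directly on it. The diazo compound is diazomethane in the hydrogen member and methyl diazoacetate in the methoxycarbonyl member; in each, C9, N8 and N5 form a chain, with N8 formally positive and N5 formally negative. The alkyne is the same in both: an oxazole ring, whose carbon between oxygen and nitrogen carries a triple bond, with C2 attached to the ring and C4 at the end, bearing a hydrogen. Two bonds form, C9-C4 and N5-C2, and none breaks. C9-N8 drops to a single bond, and the triple bond C4-C2 is drawn as a double bond in the product. Each product is a five-membered ring of C2, C4, C9, N8 and N5, with double bonds between C2 and C4 and between N8 and N5. The oxazole ring stays on C2, and C9 is the one saturated ring atom, its group still in place.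

For either member a barrier is the height above the separated molecules; no lower barrier is named where the two lie within 1.0 kcal/mol; all barriers here are electronic energies in the gas phase; the energies at both levels rest on the geometries optimised at B3LYP-D3(BJ)/def2-SVP.

The barriers at B3LYP-D3(BJ)/def2-SVP are 10.7 kcal/mol for the hydrogen member and 13.9 kcal/mol for the methoxycarbonyl member, a gap of 3.2 kcal/mol with the hydrogen member as the lower.

At B3LYP-D3(BJ)/def2-TZVP the calculation gives 12.3 kcal/mol for the hydrogen member and 16.3 kcal/mol for the methoxycarbonyl member: the two lie 4.0 kcal/mol apart, and the hydrogen member has the lower barrier.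

Going from B3LYP-D3(BJ)/def2-SVP to B3LYP-D3(BJ)/def2-TZVP, the barrier of the hydrogen member moves by +1.6 kcal/mol, that of the methoxycarbonyl member by +2.4 kcal/mol; the gap, the methoxycarbonyl member's barrier less the hydrogen member's, goes from +3.2 kcal/mol to +4.0 kcal/mol: a move of 0.8 kcal/mol.

For the 327 pairs counted in this class, which 313 reactions make up, a single barrier moves by a median of 2.4 kcal/mol, the gap of a pair by a median of 0.4 kcal/mol, signs left aside; eight of ten gaps stay within 1.0 kcal/mol; where the gap is called at B3LYP-D3(BJ)/def2-SVP, in 226 pairs, the order holds at B3LYP-D3(BJ)/def2-TZVP in 201, turns in 1 and is too close to call in 24; the count takes in this pair too.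

Where a further pair of the class comes in, what the gap is at B3LYP-D3(BJ)/def2-SVP serves as the estimate at B3LYP-D3(BJ)/def2-TZVP, and eight of ten stay within 1.0 kcal/mol of that; the barriers themselves move at least twice as far: 2.4 kcal/mol in the median against 0.4 kcal/mol; these numbers leave aside how near either level comes to the truth.

With 0.8 kcal/mol, the move of this pair's gap lies within the allowance of 1.0 kcal/mol; and the order stands: the lower barrier is the hydrogen member's at B3LYP-D3(BJ)/def2-SVP and at B3LYP-D3(BJ)/def2-TZVP.

How often such an estimate holds was counted on some computed cases of the class; for further cases it may hold less often.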